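How close can someone get to this transition state with nothing but the two structures in hand?

Let us begin with what the forecaster could see, and what it could not. It saw the step as drawn, `F[C:1][F:3].CC[C:6]#[C:9]Cl>>CC[C:6]1=[C:9](Cl)[C@@:1]1(F)[F:3]`, together with the bonds that change, the level and the medium. It could not see a single energy or a single length from the calculation, and it had to reason from the drawing alone.

As drawn, from left to right, this step is an addition of a singlet carbene to an alkyne (a cyclopropene forms).

In that drawing, partner A is `F[C:1][F:3]`, which bears C1 and F3, and partner B is `CC[C:6]#[C:9]Cl`, which bears C6 and C9. Read the structures slowly. C1 carries two fluorine atoms and has no other neighbour, while C6 and C9 are joined by a triple bond. C6 carries an ethyl group and C9 a chlorine atom, and both groups stay where they are through the step. Two bonds form, C1-C6 and C1-C9. The product holds a ring of three atoms, and in that ring C6 and C9 are joined by a double bond.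

Now follow the forecaster's reasoning. The forecaster reasoned that the two fluorine atoms should feed their lone pairs into the empty orbital of the carbene. It thought this would leave the carbene a weak electrophile and a sluggish partner. It argued that an alkyne should hold its pi electrons tightly and should react less readily than an alkene toward such a carbene. The forecaster concluded that the two partners would have to pay for this reluctance with a barrier above their complex.

The same thinking reached the transition state. The forecaster expected the step to release less energy than an addition to an alkene, and it reasoned that the transition state should then come later. The forecaster concluded that the transition state should be central.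

The two forming bonds came next. The forecaster pictured the ethyl group on C6 as a mild donor. It judged that the chlorine on C9 should deactivate the triple bond through its inductive pull. It reasoned that the empty orbital of the carbene should lean toward C6, so C1-C6 should be the shorter of the two. The forecaster thought the difference should stay small, since both substituents should be weak perturbations.

With those expectations laid out, we can walk through the calculation one item at a time. The path runs in one stage.

Start with the geometry of the saddle point. The optimised structure has a C1-C6 distance of 2.53 Å at the transition state. The forecast of 2.15 Å for C1-C6 was 0.38 Å too short. For the other forming bond, the same structure has a C1-C9 distance of 2.04 Å. The forecast of 2.35 Å for C1-C9 was 0.31 Å too long. Side by side, C1-C9 at the transition state, 2.04 Å, is shorter than C1-C6, 2.53 Å. The path ends with a C1-C6 distance of 1.47 Å at the product end of the path and a C1-C9 distance of 1.45 Å.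

Lengths are one measure of a bond in the making. For a second measure, by bond order is meant the Wiberg bond order in the IAO basis, by charge the IAO charge, at B3LYP-D3(BJ)/def2-SVP. The saddle point has C1-C6 with a bond order of 0.28 at the transition state and C1-C9 with a bond order of 0.35. Within the partners themselves, the same point has C6-C9 with a bond order of 2.39 and F3-C1 with a bond order of 1.06. C1-C6 stands at 27% of its change in bond order, and C1-C9 stands at 34% of its change in bond order. On average the two forming bonds stand at 31% of their change in bond order. On the overall look of the saddle point, the blind forecast that the transition state would be central does not hold: this is an early transition state.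

That leaves the energies, and one convention comes with them. What follows is electronic energy at ωB97M-V/def2-TZVP on geometries from B3LYP-D3(BJ)/def2-SVP in the gas phase wherever nothing else is named, with each barrier counted from the complex of the two partners.

The frontier orbitals are a good place to begin. Partner A brings the HOMO of partner A at -8.2 eV at B3LYP-D3(BJ)/def2-SVP and the LUMO of partner A at -2.4 eV at B3LYP-D3(BJ)/def2-SVP. Partner B brings the HOMO of partner B at -7.0 eV at B3LYP-D3(BJ)/def2-SVP and the LUMO of partner B at 1.0 eV at B3LYP-D3(BJ)/def2-SVP. The gap from the HOMO of partner B to the LUMO of partner A at B3LYP-D3(BJ)/def2-SVP, 4.6 eV, is smaller than the gap from the HOMO of partner A to the LUMO of partner B at B3LYP-D3(BJ)/def2-SVP, 9.2 eV.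

What does it take to bring the two partners into the shape of the saddle point? The electronic distortion energy of partner A at B3LYP-D3(BJ)/def2-SVP in the gas phase, 0.7 kcal/mol, is smaller than that of partner B, 6.3 kcal/mol. Beside that stands an electronic interaction energy of -4.5 kcal/mol between the two distorted partners at the transition state at B3LYP-D3(BJ)/def2-SVP in the gas phase.

At the far end of the path lies a -51.9 kcal/mol reaction energy in electronic energy between the minima at the two ends of the path at ωB97M-V/def2-TZVP//B3LYP-D3(BJ)/def2-SVP in the gas phase.

Your last question is the height of the climb. On the geometries optimised at B3LYP-D3(BJ)/def2-SVP, the saddle point's and those of the minima on both sides, the barrier in electronic energy above the complex of the two partners in the gas phase comes to 7.2 kcal/mol at B3LYP-D3(BJ)/def2-SVP, 5.9 kcal/mol at PBE0-D3(BJ)/def2-TZVP, 9.7 kcal/mol at ωB97X-D/6-311+G(d,p), 10.9 kcal/mol at ωB97X-D/def2-SVP and 11.4 kcal/mol at ωB97M-V/def2-TZVP. The blind forecast of 15.0 kcal/mol for the barrier in electronic energy above the complex of the two partners at ωB97M-V/def2-TZVP//B3LYP-D3(BJ)/def2-SVP in the gas phase was 3.6 kcal/mol too high.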